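The cyanomethyl member: `C/[N+:4]([CH2-:6])=[CH:7]/[C:9](C)=O.N#CC[CH:1]=[CH2:5]>>C[N:4]1[CH2:6][C@H:1](CC#N)[CH2:5][C@@H:7]1[C:9](C)=O`. The trifluoromethyl member: `CC(=O)/[CH:7]=[N+:4](/C)[CH2-:6].FC(F)(F)[CH:1]=[CH2:5]>>CC(=O)[C@H:7]1[N:4](C)[CH2:6][C@@H:1](C(F)(F)F)[CH2:5]1`.

The pair shown is made of two reactions of a single class: each time, from left to right as drawn, a 1,3-dipolar cycloaddition of an azomethine ylide to an alkene.

Same in both: the azomethine ylide on the left-hand side. C6 is its methylene end, with the formal negative charge, bonded to N4. N4 has the formal positive charge, a methyl group and a double bond to C7, and C7 carries the acetyl group through C9. The partner on the left-hand side is an alkene with the double bond C1-C5: C5 is a bare methylene end, and C1 has one hydrogen and the varied group.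

On the right-hand side stands a single neutral molecule with a five-membered ring. Going round it: N4, C6, C1, C5, C7, back to N4. New bonds: C7-C5 forms and C6-C1 forms. Gone are the two double bonds and the formal charges: C1-C5 drops to a single bond, and the bond between N4 and C7 is single on the right.

The one change between the members is the group on C1, on both sides, so it stands directly on an atom whose bonds change. In the cyanomethyl member a methylene carbon is bonded to C1, with the cyano group beyond it; in the trifluoromethyl member C1 is bonded to a carbon bearing three fluorines.

Reactants and products keep their gas-phase structures, and the solvent model is applied to these in a single-point calculation; the level B3LYP-D3(BJ)/def2-SVP and electronic energy are common to the four reaction energies; a difference of 1.0 kcal/mol or less is too close to call; above that, the lower reaction energy is the more negative or less positive one; either member's reaction energy is a difference between the separate, relaxed molecules of the two sides: right-hand side less left-hand side.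

In the gas phase, -52.5 kcal/mol is computed as the reaction energy of the cyanomethyl member, -53.2 kcal/mol as that of the trifluoromethyl member: too close to call, the difference being 0.7 kcal/mol.

Taken in a conductor-like polarizable continuum model of toluene, the reaction energy is -49.9 kcal/mol in the cyanomethyl member's case and -51.3 kcal/mol in the trifluoromethyl member's: a difference of 1.4 kcal/mol, and the trifluoromethyl member lies lower.

The difference, the trifluoromethyl member's reaction energy less the cyanomethyl member's, is what a formal exchange would cost or give: the trifluoromethyl member's reaction forwards together with the cyanomethyl member's backwards.

The shifts from the gas phase to the conductor-like model of toluene are +2.6 kcal/mol (the cyanomethyl member) and +1.9 kcal/mol (the trifluoromethyl member); that takes the difference from -0.7 kcal/mol to -1.4 kcal/mol: a change of 0.7 kcal/mol.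

From 354 reactions of this class 381 pairs were formed and counted: 0.3 kcal/mol is the median size of a difference's change, 2.3 kcal/mol that of a reaction energy's shift; in eight pairs out of ten the change is 0.5 kcal/mol or less; for the 298 pairs that can be ranked in the gas phase, the ranking in the conductor-like model of toluene is the same in 288, reversed in none and too close to call in 10; the pairs counted for the class include this pair.

Given a further pair from this class, the difference in the conductor-like model of toluene can be put equal to the one in the gas phase, a rule that is off by 0.5 kcal/mol or less eight times out of ten; in 288 of the 298 ranked pairs the lower member stays the same; single reaction energies are shifted at least twice as much, 2.3 kcal/mol against 0.3 kcal/mol in the median; the counts compare one setting with the other and give no verdict on the continuum model.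

For this pair the rule is off by 0.7 kcal/mol, a miss outside the 0.5 kcal/mol that covers eight pairs in ten; and a ranking is possible in the conductor-like model of toluene (the trifluoromethyl member lower) but not in the gas phase.

How often such an estimate holds was counted on some computed cases of the class; for further cases it may hold less often.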